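Start with what sits at the reacting atoms in `C[N+:7](C)([CH2:9][C:5](C(F)(F)C(F)(F)F)=[CH2:2])[O-:6]>>C[N:7](C)[O:6][CH2:2][C:5](C(F)(F)C(F)(F)F)=[CH2:9]`: N7 carries a formal plus charge, two methyl groups, the oxide oxygen O6 with its formal minus charge, and the methylene carbon C9. As drawn, from left to right, this step is a [2,3]-Meisenheimer rearrangement of an allylic amine oxide. C9 is joined to C5, and C5 carries a pentafluoroethyl group through that group's difluoromethylene carbon. C5 is also doubly bonded to C2, a terminal methylene carbon with two hydrogens. The reacting atoms make a chain: O6, N7, C9, C5, C2. Its two ends, O6 and C2, are the atoms that become bonded. C2-O6 forms and C9-N7 breaks. C5-C9 rises to a double bond, and C2-C5 drops to a single bond. The product has its allyl unit attached through oxygen, with the pentafluoroethyl group on the central carbon C5 and C9 as the terminal methylene. Every atom of the product is neutral as drawn. The barriers told here are electronic energies, all at B3LYP-D3(BJ)/def2-SVP; as its zero a barrier has the reactant at its lowest located minimum; no structure was relaxed in a solvent model: each such model acts on the gas-phase geometries as they are. From the gas phase to a conductor-like polarizable continuum model of toluene this step's barrier goes from 9.5 kcal/mol to 11.5 kcal/mol, and the shift is +2.0 kcal/mol. With 91 steps of this class counted, the barrier shifts by a median of +2.4 kcal/mol, in eight of ten steps by +1.1 kcal/mol to +3.1 kcal/mol; this step is one of the counted; it lies within that span. When a further step of the class is taken up, add 2.4 kcal/mol to the value in the gas phase, and the result estimates that step's barrier in the conductor-like model of toluene, plus or minus 1.3 kcal/mol (so far does the span reach from its median); the margin tells how well the one medium's barrier can stand in for the other's, nothing on the continuum model's accuracy; with 1.3 kcal/mol of margin on 2.4 kcal/mol, eight cases of ten share the sign of the shift, while its size runs from +1.1 kcal/mol to +3.1 kcal/mol: which way is settled, how far is not. Worked through for this step, 9.5 kcal/mol plus 2.4 kcal/mol equals 11.9 kcal/mol, and the calculation in the conductor-like model of toluene has 11.5 kcal/mol, and that leaves 0.4 kcal/mol, inside the margin; without the 2.4 kcal/mol of the rule the gap is 2.0 kcal/mol. With the geometries unchanged, a better level, ωB97M-V/def2-TZVP, gives this step a gas-phase barrier of 18.8 kcal/mol.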